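`C/[C:7]([CH:4]=[CH2:8])=[C:2](/N)O`

One bond has to be made in this step, C2-C8, and it closes a ring of four atoms, C2, C7, C4 and C8. Along the chain between the two ends, C2-C7 drops to a single bond, C7-C4 rises to a double bond, and C4-C8 drops to a single bond. No bond breaks outright. The hydrogen member, `C/[C:7]([CH:4]=[CH2:8])=[C:2](/N)O`, gives `C[C:7]1=[CH:4][CH2:8][C:2]1(N)O`; the methyl member, `C[C:4](=[CH2:8])/[C:7](C)=[C:2](\N)O`, gives `C[C:4]1=[C:7](C)[C@:2](N)(O)[CH2:8]1`.

The two reactions differ in the group on C4 alone, a hydrogen atom in one and a methyl group in the other. C4 is one of the four reacting atoms. It takes no part in the new bond itself, but it is bonded directly to C8, the methylene end that has to reach C2, and to C7. The amino and hydroxyl groups on C2 and the methyl group on C7 are the same in both members.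

Three questions are open. How high is the barrier in each member, and what does the group on C4 do to it? Where along the path does the transition state lie? Where does the step end in energy?

On the convention for the energies, barriers are counted from the minimum at the reactant end of the path; unless something else is named they are given in electronic energy, in the gas phase, at ωB97M-V/def2-TZVP//B3LYP-D3(BJ)/def2-SVP. For the barrier the calculation gives that from the hydrogen member to the methyl member the barrier in electronic energy above the minimum at the reactant end of the path at ωB97M-V/def2-TZVP//B3LYP-D3(BJ)/def2-SVP in the gas phase goes down by 1.2 kcal/mol, from 43.9 kcal/mol to 42.7 kcal/mol.

Next comes the transition state. For what is said about it, by bond order is meant the Wiberg bond order in the IAO basis, by charge the IAO charge, at B3LYP-D3(BJ)/def2-SVP. As to its place on the path, the calculation finds that the transition state is central in both members. The new bond joins C2 and C8, and the charge on these two atoms is the next thing to ask about. According to the calculation, the two members are about the same in the charge on C2 and the charge on C8, all at the transition state.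

There remains the end of the step, the four-membered ring against the open chain. Here the calculation finds that the reaction energy in electronic energy between the minima at the two ends of the path at ωB97M-V/def2-TZVP//B3LYP-D3(BJ)/def2-SVP in the gas phase for the hydrogen member, 7.1 kcal/mol, is higher than that for the methyl member, 4.9 kcal/mol.

The barrier can also be taken at the level of the geometries themselves. There the calculation gives a barrier of 43.9 kcal/mol in electronic energy above the minimum at the reactant end of the path at B3LYP-D3(BJ)/def2-SVP in the gas phase for the hydrogen member. Its counterpart is a barrier of 41.7 kcal/mol in electronic energy above the minimum at the reactant end of the path at B3LYP-D3(BJ)/def2-SVP in the gas phase for the methyl member.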